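Two amino groups and an aldehyde group mark the reactant in `N[CH:4]([CH:1]=[O:3])[CH:8](N)[CH3:5]>>N/[CH:4]=[CH:1]\[OH:3].N[CH:8]=[CH2:5]`: one amino group sits on C4, directly beside the aldehyde carbon C1, and the other on C8, which also carries the methyl carbon C5. The class of this step gathers steps that start from one molecule, drawn from two public data sets and recomputed alike, in each of which, as here, a hydrogen-oxygen bond forms, a carbon-carbon bond breaks, a carbon-hydrogen bond breaks, two carbon-carbon single bonds become double bonds and a carbon-oxygen double bond becomes a single bond. The sorting looks at the changing bonds and at which of them share an atom, at nothing beyond in the molecule; the members hold up to 10 non-hydrogen atoms. The reactant `[CH3:5][CH:8](N)[CH:4](N)[CH:1]=[O:3]` is a butanal chain with its amino groups on the two inner carbons, and each of these carbons, C4 and C8, also bears one hydrogen. The aldehyde oxygen O3 takes up H5, one of the three hydrogens of the methyl carbon: the C5-H5 bond breaks and the O3-H5 bond forms. In the same step C4-C8 breaks, which divides the chain into two fragments of two carbons each. At the saddle point the reacting atoms O3, C1, C4, C8, C5 and H5 form a ring of six atoms. One product, `N/[CH:4]=[CH:1]\[OH:3]`, is an enol: C4-C1 rises to a double bond and C1-O3 drops to a single bond, with the hydroxyl group on C1 drawn on the same side of the new double bond as the amino group on C4. In the other product, `[CH2:5]=[CH:8]N`, C8-C5 rises to a double bond, between the amino-bearing C8 and C5, now a methylene end. Electronic energies in the gas phase, barriers from the minimum at the reactant end of the path; both levels on geometries from B3LYP-D3(BJ)/def2-SVP. At M06-2X/def2-TZVP this step's barrier is 44.8 kcal/mol, at ωB97M-V/def2-TZVP 46.6 kcal/mol: a move by +1.8 kcal/mol. Of its class 32 steps are computed alike: for them that move has a median of +2.1 kcal/mol, and eight of ten lie between +1.1 kcal/mol and +2.7 kcal/mol: this step lies inside that span. Take the barrier at M06-2X/def2-TZVP of a next step computed alike and add the median of its class; the barrier at ωB97M-V/def2-TZVP should lie within 1.0 kcal/mol of that: eight of ten or more of the counted steps lay inside. Two distances for this step: 1.8 kcal/mol between its barriers at M06-2X/def2-TZVP and at ωB97M-V/def2-TZVP as they stand, 0.3 kcal/mol once the median is added (46.9 kcal/mol): the latter is within the allowance. The 32 steps counted include this step.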